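What changes, bond by bond, when a boron-nitrogen compound meets an aryl ketone, and how high is the barrier of that step?

In the reactant `[BH3-][NH3+]`, boron and nitrogen are joined by a single bond and each carries three hydrogens; boron bears the formal negative charge, nitrogen the formal positive one. In the ketone `COCC(=O)c1ccc(Cl)cc1`, the carbonyl carbon carries a phenyl ring with chlorine at the para position on one side and a methoxymethyl group on the other. The full reaction with its labels is `[BH3-:5][NH3+:3].COC[C:6](c1ccc(Cl)cc1)=[O:7]>>[BH2:5][NH2:3].COC[C@@H:6](c1ccc(Cl)cc1)[OH:7]`.

On the reactant side, H5 is one of the three hydrogens on B5 and H3 is one of the three on N3. On the product side, the former H5 is bonded to C6 and the former H3 to O7. So the hydrogen from boron ends on the carbonyl carbon, the hydrogen from nitrogen ends on the carbonyl oxygen, and the carbon-oxygen double bond of the ketone becomes the single bond of an alcohol. The other product, `[BH2:5][NH2:3]`, keeps boron and nitrogen bonded, each with two hydrogens, and as drawn it bears no formal charges. The alcohol `COC[C@H:6]([OH:7])c1ccc(Cl)cc1` has four different groups on C6: the hydrogen H5, the hydroxyl group, the aryl ring and the methoxymethyl group. C6 is therefore a stereocentre, drawn as one configuration. The aryl ring, the chlorine and the ether oxygen carry no label, and none of their bonds changes. Reading both sides, two bonds form and two break, and both hydrogens pass from one boron-nitrogen molecule to one ketone molecule.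

No structure was relaxed in a solvent: each number there rests on single points at the gas-phase geometries and is set against the gas phase; energies are electronic, at B3LYP-D3(BJ)/def2-SVP, the barrier counted from the complex of the two partners; 0.5 kcal/mol or less counts as about the same. For this step the calculation gives a barrier of 13.2 kcal/mol in the gas phase. For acetonitrile, the conductor-like model raises the barrier by 2.0 kcal/mol; SMD raises it by 3.3 kcal/mol. For toluene, the conductor-like model raises the barrier by 1.1 kcal/mol; SMD raises it by 1.7 kcal/mol. Acetonitrile leaves the barrier 0.9 kcal/mol above where toluene leaves it, both in the conductor-like model. The charges are IAO charges. The named atoms are N3 and B5 of the boron-nitrogen reactant, H3 on N3, H5 on B5, and C6 and O7 of the carbonyl group; at them H3-O7 and H5-C6 form, H3-N3 and B5-H5 break, and C6-O7 drops to a single bond. The named atoms bear about as much charge, whatever its sign, at the transition state as at the reactant end of the path. Of every 100 steps computed alike whose named atoms bear about as much charge, signs aside, at the transition state, acetonitrile in the conductor-like model lowers the barrier in 46, leaves it about the same in 36 and raises it in 18: this step is one of the 18 with the higher barrier; in SMD acetonitrile raises this step's barrier.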